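`[RhH2+:7]<-1<-2(<-[P:3](C)(C)CC[P:8]2(C)C)(<-[CH:2](=[CH2:4]1)c1ccc(c[n:6]1)OC[C@H]1NCC1)<-[OH:5]C>>[RhH+:7]<-1(<-[P:3](C)(C)CC[P:8]1(C)C)(<-[OH:5]C)[C@H:2](c1[n:6]cc(OC[C@@H]2CCN2)cc1)[CH3:4]` is the step you asked about: what does this alkene do on rhodium? Start at the far end, at the four-membered ring with its one nitrogen. The ring carbon next to that nitrogen carries a methylene, and the methylene leads to an oxygen on a pyridine ring, with two ring carbons between that oxygen and N6. On the other side of N6 the ring carries a vinyl group, C2-C4, and both of its carbons lean side-on against Rh7. The metal also holds H7 and a second hydride, while P3 and P8 form a five-membered ring with Rh7 through a two-carbon bridge, and an oxygen bearing H5 sits on the metal too. Both energies and geometries were taken from OrbMol v2, which is a neural network potential. The ligands of Rh7 at the start include bis(dimethylphosphino)ethane and methanol. The system bears a single positive charge overall, and the counterion was left out. As drawn, the step is an insertion of an alkene into one rhodium-hydrogen bond of a cationic dihydride. Which bonds take part? C4-H7 forms while Rh7-H7 and Rh7-C4 turn into an agostic contact. In the end drawing C2 is bonded to Rh7, and C4 has become a methyl group with the former H7 among its hydrogens.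

Now the three points. Is the alkene ready to take H7? At the start the alkene is already lined up with the bond from Rh7 to H7. C2-C4 passes from 1.38 Å through 1.43 Å at the transition state to 1.50 Å. The angle C2-Rh7-H7 is about 105° in the first minimum, about 80° at the saddle point and 69° in the second minimum. How far does H7 travel from the metal? Rh7-H7 is 1.58 Å in the first minimum, 1.63 Å in the transition structure and 1.88 Å in the second minimum. Rh7-C4 moves from 2.24 Å through 2.23 Å at the saddle point to 2.33 Å. Does the metal really let go of C4 and H7? It is not drawn, but at the end H7 and C4 are still held by Rh7, an agostic contact. In the second minimum C4-H7 reads 1.18 Å. No length is given for C4-H7 at the saddle, where the method is less sure. At the saddle point Rh7-C2 is 2.16 Å, in the second minimum 2.08 Å. What do the phosphorus atoms do? In the first minimum Rh7-P3 is 2.25 Å, at the transition state 2.30 Å, in the second minimum 2.35 Å. Rh7-P8 runs from 2.36 Å in the first minimum to 2.31 Å at the saddle and to 2.22 Å in the second minimum. Where does H5 stay? The distance H5···N6 is 1.7 Å in the first minimum, 1.7 Å in the transition structure and 1.6 Å in the second minimum.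

Then the energies. OrbMol v2 imitates ωB97M-V/def2-TZVPD, and a small network trained at that level on similar steps corrected its electronic energies. Zero-point energy is missing from the electronic energies, while a hydrogen moves in this step. Values are gas-phase electronic energy, counted from the starting form. The step has a barrier of 4.7 kcal/mol. The barrier is that of a single initial conformer. The end minus the start is -0.7 kcal/mol, too little to call one the lower. One arrangement of the ligands was computed. Just this step of the cycle was computed.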